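At the reactant end of the path there are two ketenes, `C[CH:2]=[C:1]=O` and `FC=[C:5]=[O:7]`. In the methyl ketene, C2 carries the methyl group and a hydrogen and is double-bonded to C1, and C1 is double-bonded to its oxygen. In the fluoro ketene, C5 is the central carbon: it is double-bonded to O7 on one side and, on the other, to the carbon that carries the fluorine and a hydrogen.

The product is `C[C@@H:2]1[C:1](=O)[O:7]/[C:5]1=C\F`. It holds a four-membered ring. The ring atoms are C2, C1, O7 and C5. C2 carries the methyl group and is bonded to both C1 and C5. C1 is a carbonyl carbon whose outer oxygen stays out of the ring. O7 bridges C1 and C5. C5 is double-bonded to the carbon with the fluorine, which stands outside the ring.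

As drawn, from left to right, this step is a [2+2] cycloaddition of two ketenes to a 4-alkylidene beta-lactone (the diketene type).

Put the two ends side by side. C2 and C1 come from the methyl ketene, C5 and O7 from the fluoro ketene, so each new bond joins one molecule to the other. C2-C5 forms, and C1-O7 forms. C2-C1 drops to a single bond, and C5-O7 drops to a single bond.

That leaves three things open. Where along the path does the transition state lie? How high is it? Do C2-C5 and C1-O7 change together, or one after the other?

Two conventions come in here. Bond orders are Wiberg bond orders in the IAO basis. What follows is electronic energy at B3LYP-D3(BJ)/def2-SVP in the gas phase wherever nothing else is named, with each barrier counted from the complex of the two partners.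

Now walk the path and watch the two pairs of atoms that end up bonded, C2 with C5 and C1 with O7. 26% into the stretch of the path in which the bonds change, the electronic energy at B3LYP-D3(BJ)/def2-SVP in the gas phase stands at 9.6 kcal/mol above the complex of the two partners; C2-C5 is 1.92 Å long (bond order 0.42), C1-O7 is 2.81 Å long (0.07).

The next place to look is the top of the climb. The transition state lies at 47% of the stretch of the path in which the bonds change. Judged by how far the bond changes have come, the transition state is central. The climb to it comes out as a barrier of 11.8 kcal/mol in electronic energy above the complex of the two partners at B3LYP-D3(BJ)/def2-SVP in the gas phase. A second calculation gives a barrier of 11.3 kcal/mol in electronic energy above the complex of the two partners at ωB97M-V/def2-TZVP//B3LYP-D3(BJ)/def2-SVP in the gas phase.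

Now to the order of the two new bonds. Along the path C1-O7 lags behind C2-C5. C2-C5 is half changed at 30% of the stretch of the path in which the bonds change, and C1-O7 is half changed at 73% of that stretch.

Go back to the same two pairs of atoms, this time beyond the top of the climb, and look at the oxygen in particular. 76% into the stretch of the path in which the bonds change, the electronic energy at B3LYP-D3(BJ)/def2-SVP in the gas phase stands at 1.4 kcal/mol below the complex of the two partners; C2-C5 is 1.53 Å long (bond order 0.91), C1-O7 is 1.86 Å long (0.54).

At 76% of that stretch the path is not yet at its end: the energy there lies 35.7 kcal/mol above the minimum at the product end of the path. The calculation finds a -37.1 kcal/mol reaction energy in electronic energy between the minima at the two ends of the path at B3LYP-D3(BJ)/def2-SVP in the gas phase.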